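The question is how the step `O=[N+]([O-])c1cccc([C:8](=[O:3])[N-:1][N+:7]#[C:2]c2ccccc2)c1>>O=[N+]([O-])c1cccc(-[c:8]2[o:3][c:2](-c3ccccc3)[n:7][n:1]2)c1` runs along its path, where its transition state lies and how high its barrier is.

C2 carries the unsubstituted phenyl group and is drawn with a triple bond to N7, which bears the formal positive charge. N7 is joined to N1, which bears the formal negative charge. N1 is joined to the carbonyl carbon C8, and C8 carries the carbonyl oxygen O3 and a benzene ring whose nitro group stands meta to C8. As drawn, from left to right, this step is a ring closure of an N-acyl nitrile imine to a 1,3,4-oxadiazole. The chain runs from O3 through C8, N1 and N7 to C2, so the step joins the two ends of that chain. C2-O3 is the bond that forms, and nothing breaks as drawn. The product as drawn holds a five-membered ring with one oxygen and two nitrogen atoms, and two carbons of that ring carry the phenyl group and the nitrophenyl group.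

Charges are IAO charges and bond orders are Wiberg bond orders in the IAO basis. Written with localised bonds, N1-C8 gains double-bond character, C8-O3 drops to a single bond, and C2-N7, triple in the reactant, is double in the ring. What the drawing leaves open is the energy along the path and the position of the transition state on it.

What follows is electronic energy at B3LYP-D3(BJ)/def2-SVP in the gas phase wherever nothing else is named, with each barrier counted from the minimum at the reactant end of the path. The atoms to watch are C2 and O3, and at 2% of the stretch of the path in which the bonds change the electronic energy at B3LYP-D3(BJ)/def2-SVP in the gas phase is 5.9 kcal/mol above the minimum at the reactant end of the path, with C2-O3 at 2.55 Å (bond order 0.10).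

Where does the transition state lie? The transition state lies at 30% of the stretch of the path in which the bonds change. Judged by how far the bond changes have come, the transition state is early.

How high is the barrier there? The path has a 7.1 kcal/mol barrier in electronic energy above the minimum at the reactant end of the path at B3LYP-D3(BJ)/def2-SVP in the gas phase. Beside it stands a 5.7 kcal/mol barrier in electronic energy above the minimum at the reactant end of the path at ωB97M-V/def2-TZVP//B3LYP-D3(BJ)/def2-SVP in the gas phase. The path runs in one stage.

Where do C2 and O3 stand past the transition state? At 49% of the stretch of the path in which the bonds change the electronic energy at B3LYP-D3(BJ)/def2-SVP in the gas phase is 5.8 kcal/mol above the minimum at the reactant end of the path, with C2-O3 at 2.08 Å (bond order 0.38).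

The point at 49% of that stretch is not the path's end: its energy stands 35.9 kcal/mol above the minimum at the product end of the path. The step has a reaction energy in electronic energy between the minima at the two ends of the path at B3LYP-D3(BJ)/def2-SVP in the gas phase that comes to -30.1 kcal/mol. With the geometries unchanged, a better level, ωB97M-V/def2-TZVP, gives this step a reaction energy of -38.4 kcal/mol.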